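In `CC(C)(C)O[C@H:5]1[CH:9]=[CH:4][CH2:6]1>>CC(C)(C)O/[CH:5]=[CH:9]/[CH:4]=[CH2:6]` one bond has to be broken, C5-C6, and no new link between separate atoms has to be made. The other changes happen among atoms that stay joined. C5-C9 rises to a double bond. C4-C6 rises to a double bond. C9-C4 drops to a single bond.

Start with the drawn starting material, a cyclobutene with a ring of four carbons. C5 carries one hydrogen and the tert-butoxy group, attached through oxygen, and it is a stereocentre as drawn. C6 is the ring methylene. C9 and C4 are the two alkene carbons, each with one hydrogen. The saturated link C5-C6 joins the oxygen-bearing carbon to the methylene, and it stands opposite the ring double bond.

Cut that link and the ring becomes an open chain of four carbons, running C5, C9, C4, C6. The bookkeeping is simple: one single bond and one double bond in the ring give way to a diene, with C5-C9 and C4-C6 as its double bonds and C9-C4 as the single bond between them. The oxygen ends up on the terminal carbon C5, and C6 becomes a bare methylene end. C5 is no longer a stereocentre, and the product is drawn with the oxygen and C4 on opposite sides of the C5-C9 double bond. The tert-butyl group comes through untouched. Nothing enters or leaves, so starting material and product are isomers.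

How high is the climb to open this ring?

Each number in a solvent rests on single points at the gas-phase geometries, in electronic energy at B3LYP-D3(BJ)/def2-SVP, and is set against the gas phase; the barrier is counted from the minimum at the reactant end of the path; up to 0.5 kcal/mol counts as about the same. For this ring opening the calculation gives a barrier of 23.4 kcal/mol in the gas phase. Acetonitrile lowers the barrier by 0.2 kcal/mol in the conductor-like model and lowers it by 0.2 kcal/mol in SMD: both count as about the same as in the gas phase. Toluene lowers the barrier by 0.1 kcal/mol in the conductor-like model and raises it by 0.2 kcal/mol in SMD: both count as about the same as in the gas phase. Between the two solvents in the conductor-like model the barrier differs by 0.1 kcal/mol, which counts as about the same. Charges are IAO charges. The labelled atoms are the ring carbons C5, C9, C4 and C6 as drawn: C5-C6 breaks, C5-C9 and C4-C6 rise to double bonds, and C9-C4 drops to a single bond. Signs aside, the labelled atoms bear 0.12 e more charge at the transition state than at the reactant end of the path. In every 100 steps computed alike whose labelled atoms bear over 0.10 e more charge, signs aside, at the transition state, acetonitrile in the conductor-like model lowers the barrier in 64, raises it in 16 and leaves it about the same in 20: this step belongs to the 20 with about the same barrier; in SMD acetonitrile leaves this step's barrier about the same.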